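You have the reaction in front of you, `N#Cc1ccc(-c2ccc[c:4](-[c:5]3[n:3][o:8][c:6](=O)[o:9]3)c2)cc1>>N#Cc1ccc(-c2ccc[c:4]([N:3]=[C:5]=[O:9])c2)cc1.O=[C:6]=[O:8]`, and the place to start is what sits around the reacting atoms. The step drawn here, read from left to right, is a loss of carbon dioxide from a dioxazolone to an isocyanate (the Lossen type).

What does C4 carry? It is a carbon of a benzene ring, and besides the heterocycle that ring holds a second benzene ring at the position meta to C4. The second ring has a cyano group para to the link between the two rings. No bond in the cyano group or in the second ring changes in this step.

Now the heterocycle. Count its atoms and you get five: C5, N3, O8, C6 and O9. C5 is the carbon attached to C4, and it has a double bond to N3 and a single bond to O9. N3 is singly bonded to O8, O8 is bonded to C6, and C6 is bonded back to O9. C6 is a carbonyl carbon: its third oxygen stands outside the ring and has no label.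

Which bonds must change? Three bonds break: C4-C5, N3-O8 and C6-O9. That opens the ring at two places and cuts it loose from C4. One bond forms, C4-N3. C5-O9 rises to a double bond, and O8-C6 rises to a double bond.

What comes out on the right? Two molecules: the isocyanate, in which C4 now bears N3 and C5 stands between N3 and O9 with a double bond to each, and carbon dioxide, built from C6, O8 and the carbonyl oxygen.

Gas phase, electronic energies, barriers from the reactant at its lowest located minimum; the geometries come from B3LYP-D3(BJ)/def2-SVP. This step's barrier is 42.6 kcal/mol at B3LYP/def2-SVP and 42.3 kcal/mol at B3LYP-D3(BJ)/def2-SVP: it moves by -0.3 kcal/mol. Its class, 132 steps computed alike, has a median of -0.3 kcal/mol for that change, with eight of ten from -0.5 kcal/mol to -0.1 kcal/mol: this step lies inside that span. For a next step of this class computed alike: add the class's median to the barrier at B3LYP/def2-SVP and allow for 0.2 kcal/mol: so near the sum came to the barrier at B3LYP-D3(BJ)/def2-SVP in eight of ten or more of these steps. For this step the sum is 42.3 kcal/mol and the barrier at B3LYP-D3(BJ)/def2-SVP 42.3 kcal/mol: 0.0 kcal/mol apart, within the allowance.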